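This case is best opened with the groups that flank the reacting atoms. In `C[CH:1]=[C:9](O)O` the double bond joins C9 and C1. C9 carries two hydroxyl groups and C1 carries one methyl group and one hydrogen, so the two ends of the double bond are plainly different. In `C[C:3](=O)[OH:6]` the carbon C3 carries a methyl group, a doubly bonded oxygen and the hydroxyl oxygen O6. The reaction as drawn is `C[C:3](=O)[OH:6].C[CH:1]=[C:9](O)O>>C[C:3](=O)[C:9](O)(O)[C@@H:1](C)[OH:6]`.

The labels show what is asked of these atoms. In the product, `C[C:3](=O)[C:9](O)(O)[C@@H:1](C)[OH:6]`, C3 has kept its methyl group and its doubly bonded oxygen, and it now stands on C9, which still holds both of its hydroxyl groups. O6 has moved from C3 to C1, and C1 now bears a hydrogen, the methyl group and this new hydroxyl group. Two bonds form, C3-C9 and O6-C1; one breaks, C3-O6; and C9-C1 drops to a single bond. C3, C9, C1 and O6 are the reacting atoms, and at the transition state they form a ring of four atoms.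

What should one make of this from the structures alone? The forecaster mistakenly reasoned that the two hydroxyl groups would make C9 strongly nucleophilic; in fact they make the far carbon, C1, the nucleophilic end. On the forecaster's premise, attack of C9 on the carbonyl carbon C3 should be the opening event. That attack would push positive character onto C1. The forecaster expected C3-C9 to change before O6-C1. The bond C3-O6 should weaken only once C3-C9 was largely made, and O6 would then swing over to C1. The forecaster concluded that the path would run in two stages. The forecaster reasoned that the barrier should be high, since the acid carbonyl would be a poor electrophile and the hydroxyl group would have to move as a unit. The forecaster judged that the transition state should be central, since the oxygen transfer would be only partly done there.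

Now the path, followed from its reactant end. What follows is electronic energy at B3LYP-D3(BJ)/def2-SVP in the gas phase wherever nothing else is named, with each barrier counted from the complex of the two partners. Bond orders are Wiberg bond orders in the IAO basis.

Partway up the climb, the things to look at are the contact of C3 with C9, the contact of O6 with C1, and the bond that holds O6 on C3. 23% into the stretch of the path in which the bonds change, the electronic energy at B3LYP-D3(BJ)/def2-SVP in the gas phase stands at 52.1 kcal/mol above the complex of the two partners; C3-C9 is 2.04 Å long (bond order 0.25), O6-C1 is 2.22 Å long (0.04), C3-O6 is 1.44 Å long (0.88).

How high does the path go, and where along it is the summit? The transition state lies at 41% of the stretch of the path in which the bonds change. The calculation gives a barrier of 64.2 kcal/mol in electronic energy above the complex of the two partners at B3LYP-D3(BJ)/def2-SVP in the gas phase. Beside it stands a barrier of 64.7 kcal/mol in electronic energy above the complex of the two partners at ωB97M-V/def2-TZVP//B3LYP-D3(BJ)/def2-SVP in the gas phase. The blind forecast of 40.0 kcal/mol for the barrier in electronic energy above the complex of the two partners at B3LYP-D3(BJ)/def2-SVP in the gas phase came out 24.2 kcal/mol too low.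

Next, the standing of the saddle point among the bond changes. The blind forecast that the transition state would be central holds: judged by how far the bond changes have come, the transition state is central. At the transition state, C3-C9 is further along than O6-C1, and C3-C9 is further along than C3-O6 at the transition state.

Do the three bonds then change together or one after the other? The blind forecast that C3-C9 would change before O6-C1 along the path holds: along the path O6-C1 lags behind C3-C9. Each bond can also be placed on the stretch by itself. C3-C9 reaches half of its change at 35% of the stretch of the path in which the bonds change. O6-C1 reaches half of its change at 51% of that stretch. C3-O6 reaches half of its change at 54% of that stretch. The bond that breaks deserves a word of its own. Along the path C3-O6 lags behind C3-C9, and along the path O6-C1 and C3-O6 change together.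

One question on the path as a whole remains. The blind forecast that the path would run in two stages does not hold: the path runs in one stage.

The last point to look at closes the stretch, with the same three bonds in view. 100% into the stretch of the path in which the bonds change, the electronic energy at B3LYP-D3(BJ)/def2-SVP in the gas phase stands at 18.6 kcal/mol above the complex of the two partners; C3-C9 is 1.56 Å long (bond order 0.88), O6-C1 is 1.45 Å long (0.92), C3-O6 is 2.13 Å long (0.11). At 100% of that stretch the path is not yet at its end: the energy there lies 14.0 kcal/mol above the minimum at the product end of the path. The step carries a reaction energy of 4.6 kcal/mol in electronic energy between the minima at the two ends of the path at B3LYP-D3(BJ)/def2-SVP in the gas phase.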